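`C[Si](C)(C)C[C:3]1=[C:6](C(F)(F)F)[CH2:8][N:1]=[N:4][CH2:9]1`

How does this ring give up its two nitrogen atoms, and how high is the barrier on the way?

Begin with the groups. The ring carbon C3 carries a trimethylsilylmethyl group, and C6, joined to it by a double bond, carries a trifluoromethyl group. Next to these two stand the methylene carbons of the ring, C9 on C3 and C8 on C6. Neither methylene carbon bears a substituent, and each holds one nitrogen: C8 is bonded to N1 and C9 to N4, while N1 and N4 share a double bond. The reaction as drawn is `C[Si](C)(C)C[C:3]1=[C:6](C(F)(F)F)[CH2:8][N:1]=[N:4][CH2:9]1>>C[Si](C)(C)C[C:3]([C:6](C(F)(F)F)=[CH2:8])=[CH2:9].[N:1]#[N:4]`.

Walk round the ring on the left: C3, C6, C8, N1, N4, C9 and back to C3, six atoms with two double bonds, one between carbons and one between nitrogens. On the right the ring is gone. N1 and N4 have left as a free nitrogen molecule, and the carbons C8, C6, C3 and C9 form an open chain with a double bond at each end. Two bonds break, C8-N1 and C9-N4, and no bond forms between atoms that were apart. The other four bonds change order: C8-C6 and C3-C9 rise to double bonds, N4-N1 rises to a triple bond, and C6-C3 drops to a single bond. The silicon group and the fluorinated group stay on C3 and C6 throughout, and none of their own bonds appears among these changes. All of this is written as a single step, with one saddle point between the ring and the two products.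

Each number in a solvent rests on single points at the gas-phase geometries, in electronic energy at B3LYP-D3(BJ)/def2-SVP, and is set against the gas phase; the barrier is counted from the minimum at the reactant end of the path; up to 0.5 kcal/mol counts as about the same. The calculation gives this loss of nitrogen a barrier of 11.2 kcal/mol in the gas phase. Acetonitrile raises the barrier by 2.4 kcal/mol in the conductor-like model and raises it by 3.4 kcal/mol in SMD. Toluene raises the barrier by 1.3 kcal/mol in the conductor-like model and raises it by 1.9 kcal/mol in SMD. Of the two solvents in the conductor-like model, acetonitrile gives the higher barrier, by 1.1 kcal/mol. The charges are IAO charges. The labelled atoms are the ring carbons C3, C6, C8 and C9 and the ring nitrogens N1 and N4: at them C8-N1 and C9-N4 break, C8-C6 and C3-C9 rise to double bonds, N4-N1 rises to a triple bond, and C6-C3 drops to a single bond. Signs aside, the labelled atoms bear about as much charge at the transition state as at the reactant end of the path. Take 100 steps computed alike whose labelled atoms bear about as much charge, signs aside, at the transition state: acetonitrile in the conductor-like model lowers the barrier in 46 of them, leaves it about the same in 36 and raises it in 18; this step is among the 18 with the higher barrier; in SMD acetonitrile raises this step's barrier.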